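Exam question: in the step `C[N:2](C)[C:9][CH2:1]C(F)(F)F>>C[N:2](C)/[CH:9]=[CH:1]/C(F)(F)F`, H1-C9 has to be made and H1-C1 has to be broken; what are the two molecules, and what does the step come to?

The step drawn here, read from left to right, is a 1,2-shift of hydrogen in a singlet carbene.

On the reactant side stands `C[N:2](C)[C:9][CH2:1]C(F)(F)F`, a carbene whose divalent carbon is C9. C9 carries no hydrogen there; its two bonds go to N2, the nitrogen of a dimethylamino group, and to C1. C1 is a methylene carbon that holds H1, a second hydrogen and a trifluoromethyl group. On the product side stands `C[N:2](C)/[CH:9]=[CH:1]/C(F)(F)F`, an alkene built from the same atoms, an isomer of the reactant. The former H1 is now bonded to C9, and this is the one hydrogen on that carbon. C1 is left with one hydrogen. C1-C9 rises to a double bond. The drawing places the dimethylamino group and the trifluoromethyl group on opposite sides of that double bond, the E arrangement.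

Energies, geometries and harmonic frequencies alike come from B3LYP-D3(BJ)/def2-SVP, gas phase; the class is one in which one molecule becomes another; for both reaction energies the reactant side's energy is taken off the product side's: a difference between the reactant and the product, each at its lowest located minimum; each species counts as an ideal gas at 1 atm, 298.15 K. The correction of this step is +1.5 kcal/mol: its reaction energy is -36.7 kcal/mol in electronic energy and -35.2 kcal/mol in free energy. The entropy term alone comes to +0.8 kcal/mol: as many molecules leave as entered, and what changes is mostly vibration; beside the entropy term stands +0.7 kcal/mol of zero-point energy and thermal enthalpy. Whatever the class, over 14,077 computed steps in which one molecule becomes another, the largest with 26 non-hydrogen atoms, the corrections centre on a median of 0.0 kcal/mol, with four in five between -1.7 kcal/mol and +2.8 kcal/mol; for any such step of a class not counted here the electronic reaction energy stands as the estimate; margin 2.8 kcal/mol. Set apart as this class, 117 counted steps show a median correction of +1.7 kcal/mol, with +0.3 kcal/mol to +2.8 kcal/mol for four in five; this step lies inside that range. Knowing the class sharpens the estimate: add 1.7 kcal/mol to the electronic reaction energy of a further step to reach the one in free energy, margin 1.4 kcal/mol, as far as that range reaches from the median; neither margin says how accurate a reaction energy is at this level: each measures the spread of the correction. On this step the coarser rule adds nothing: -36.7 kcal/mol against -35.2 kcal/mol computed, 1.5 kcal/mol apart, inside the coarser rule's margin of 2.8 kcal/mol. Worked with the class's median, -36.7 kcal/mol plus 1.7 kcal/mol comes to -35.0 kcal/mol, 0.2 kcal/mol from the computed -35.2 kcal/mol, inside the class's margin of 1.4 kcal/mol; on this step the class's rule is the closer of the two.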